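Read the drawing before anything else: `c1ccccc1C1C[C@@H](N(C(C)=O)N=1)c1cc(Cl)[c:3](c(c1)N)[O-:4].[CH3:7][Cl:6]>>Clc1cc([C@H]2CC(c3ccccc3)=NN2C(C)=O)cc(N)[c:3]1[O:4][CH3:7].[Cl-:6]`. O4 carries the negative charge and sits on the ring carbon C3. One ring neighbour of C3 bears an amino group and the other bears a chlorine. The remaining substituent on that benzene ring is a five-membered ring with two adjacent nitrogens; one nitrogen bears an acetyl group, and a phenyl group stands on the carbon double-bonded to the other. On the other partner, C7 is a methyl carbon carrying Cl6. Two bonds change as drawn: O4-C7 forms and C7-Cl6 breaks. In the products, Cl6 stands alone as chloride.

The drawing shows a displacement of halide from an alkyl halide by an aryloxide.

How high is the barrier for this step, and which number deserves that name? In what kind of energy is it told, and where does the count begin?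

For a first number, counting starts at the separate molecules, in gas-phase electronic energy, unless noted. Both geometries and energies come from OrbMol v2, a neural network potential. The computation shows a barrier of 7.4 kcal/mol, in electronic energy, above the separate molecules. A single initial conformer stands behind the barrier.

Next comes free energy, with the low vibrations handled after Grimme. That treatment counts each vibration as something between a plain oscillator and a free rotor, the softer the vibration the closer to the rotor. For the same saddle point, free energy brings a barrier of 19.0 kcal/mol, in free energy (1 atm, 298 K, low modes after Grimme), above the separated molecules. Put as a shift, the barrier counted from the separate molecules climbs by 11.6 kcal/mol when free energy takes the place of electronic energy.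

What happens to the count if the substrate and the chloromethane are first allowed to sit together? The calculation holds a second figure for the saddle point, a barrier of 17.1 kcal/mol, in electronic energy, above the complex of the two partners. From the partners' complex the electronic barrier is 9.7 kcal/mol higher than from the separated molecules. On the free-energy side, the saddle point carries a barrier of 18.6 kcal/mol, in free energy, above the partners' complex. The potential approximates ωB97M-V/def2-TZVPD.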